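The structures as drawn are `C[C:4]#[N:3]` and `C=[CH:1][N:5]=O`. In the nitrile, C4 bears a methyl group and is triply bonded to N3. In the nitroso partner, C1 belongs to a vinyl group and is bonded to N5, which carries the oxygen. The product `C=[CH:1]/[C:4](C)=[N:3]\[N:5]=O` is one molecule. Between the two sides, C4-C1 forms, N3-N5 forms and C1-N5 breaks, and the reacting atoms make a ring of four atoms at the transition state.

The forecaster reasoned that an exchange through so small a ring should be costly, because the orbitals of the two partners could not overlap well while one bond is cut and two new ones grow. The forecaster pictured N5 as the electrophilic atom of the nitroso group and the lone pair of N3 as the nucleophilic site, so the contact between these two nitrogens was expected to be the natural one. It reasoned that C1 would become carbanion-like as its bond to N5 stretched, and that the vinyl group would stabilise this. The methyl group on C4 was thought to deactivate that carbon toward attack. The forecaster concluded that N3-N5 should be the further developed and the more compact of the two new bonds at the saddle point, and that C4-C1 should remain long there.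

The RGD1 data set reports no path followed from this saddle point at a DFT level; it assigned the saddle point to this reaction with a trained classifier. The saddle point and the energies are the set's: electronic energies at B3LYP-D3/TZVP in the gas phase, each side as the set optimised it, each molecule on its own. Ours, at B3LYP-D3(BJ)/def2-SVP on the set's geometries, are the bond orders (Wiberg, IAO basis) and the IAO charges.

The optimised saddle point has C4-C1 at 1.83 Å and N3-N5 at 2.01 Å and C1-N5 at 1.83 Å at the transition state. For the carbon-carbon distance, the forecast of 2.15 Å for C4-C1 was 0.32 Å too long. Between the two nitrogens, the forecast of 1.75 Å for N3-N5 was 0.26 Å too short. The bond orders put a share on each change: C4-C1 has made 50% of its change in bond order, and N3-N5 has made 34% of its change in bond order. The breaking bond can be set beside them: C1-N5 has made 52% of its change in bond order. On the comparison of the two new bonds: the blind forecast that N3-N5 would be further along than C4-C1 at the transition state has the numbers leaning against it, since they put C4-C1 ahead, though not by enough on every measure for a firm call. As to where the saddle point stands between the two sides, this is a central transition state.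

What remains is the height. The calculation finds a barrier above the separate reactants that comes to 49.3 kcal/mol. The blind forecast of 55.0 kcal/mol for the barrier was 5.7 kcal/mol too high. The two sides compare through a reaction energy of -0.1 kcal/mol. The back reaction faces a reverse barrier of 49.3 kcal/mol above the product.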